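Start with what sits on the reacting atoms, reading straight off `[CH:9]#[N+:8][NH-:1].COC(=O)[C:7]#[C:2]C(F)(F)F>>COC(=O)[c:7]1[cH:9][n:8][nH:1][c:2]1C(F)(F)F`. As drawn, from left to right, this step is a 1,3-dipolar cycloaddition of a nitrile imine to an alkyne.

The nitrile imine `[CH:9]#[N+:8][NH-:1]` is a chain of three heavy atoms, C9, N8 and N1, and its only substituents are hydrogens: one on C9 at the carbon end, one on N1 at the nitrogen end. N8, in the middle, holds the formal positive charge and N1 the formal negative one. C9-N8 is drawn as a triple bond, and N8 is singly bonded to N1.

The alkyne `COC(=O)[C:7]#[C:2]C(F)(F)F` has no hydrogen on either triple-bonded carbon. C7 bears the ester group, attached through its carbonyl carbon, and the ester ends in a methyl group on oxygen. C2 bears the trifluoromethyl group. Each alkyne carbon carries one substituent and the two substituents are different, so the two ends of the alkyne differ as drawn.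

Two bonds form. C9-C7 joins the carbon end of the nitrile imine to the ester-bearing alkyne carbon, and N1-C2 joins the nitrogen end to the carbon with the trifluoromethyl group. C9-N8 and C7-C2 are both triple bonds on the left, and each drops to a double bond in a Kekulé drawing of the product. At the saddle point the reacting atoms C9, N8, N1, C2 and C7 form a ring of five atoms.

New in the product `COC(=O)[c:7]1[cH:9][n:8][nH:1][c:2]1C(F)(F)F` is a five-membered ring with its two nitrogens adjacent, and the formal charges are gone. N1 keeps its hydrogen and now also bonds to C2, C9 keeps its hydrogen, and the ester group on C7 and the trifluoromethyl group on C2 stand on neighbouring ring atoms.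

Geometries from B3LYP-D3(BJ)/def2-SVP; on them electronic energies in the gas phase, barriers from the complex of the two partners. The barriers here count from the complex to which the two molecules first bind: at B3LYP-D3(BJ)/def2-SVP it lies 6.6 kcal/mol below them, and from them the barrier would read -1.5 kcal/mol, a negative number. The depth of the complex is no sharp number here: in a double-zeta basis close partners borrow each other's basis functions, and that lowers both the complex and the transition state by a few kcal/mol against the separated molecules. From B3LYP-D3(BJ)/def2-SVP to B3LYP-D3(BJ)/def2-TZVP this step's barrier goes from 5.1 kcal/mol to 5.6 kcal/mol: by +0.5 kcal/mol. For that change the class's median is +0.8 kcal/mol over 153 steps computed alike; eight of ten lie between 0.0 kcal/mol and +1.3 kcal/mol; this step lies inside that span. Add the class's median to a barrier at B3LYP-D3(BJ)/def2-SVP: in eight of ten or more of these steps the sum lay within 0.8 kcal/mol of the barrier at B3LYP-D3(BJ)/def2-TZVP; on a next step of the class allow for as much. This step's own sum, 5.9 kcal/mol, misses its barrier at B3LYP-D3(BJ)/def2-TZVP by 0.3 kcal/mol: within the allowance; with nothing added the two barriers lie 0.5 kcal/mol apart; this step is itself among the 153 steps counted.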